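The bonds to be made in `CC(=O)[C:7]#[N+:5][O-:1].C/[CH:2]=[CH:3]\CO>>CC(=O)[C:7]1=[N:5][O:1][C@H:2](C)[C@@H:3]1CO` are C7-C3 and O1-C2; none has to be broken. As drawn, from left to right, this step is a 1,3-dipolar cycloaddition of a nitrile oxide to an alkene. The nitrile oxide `CC(=O)[C:7]#[N+:5][O-:1]` contributes a chain of three reacting atoms: C7 is triply bonded to N5, and N5 is singly bonded to O1. N5 carries a formal positive charge and O1 a formal negative charge, and the molecule as a whole is neutral. C7 is the carbon end of this chain, and its one further substituent is an acetyl group, attached through the carbonyl carbon, which bears a methyl group and a doubly bonded oxygen. The atoms of the acetyl group take part in none of the bond changes. The alkene `C/[CH:2]=[CH:3]\CO` has its double bond between C2 and C3. C2 bears a methyl group and one hydrogen; C3 bears a hydroxymethyl group and one hydrogen. As drawn, the methyl and hydroxymethyl groups stand cis across C3-C2. Each end of the chain bonds to one alkene carbon: C7 bonds to C3, the carbon with the hydroxymethyl group, and O1 bonds to C2, the carbon with the methyl group. In the same step C7-N5 drops to a double bond and C3-C2 drops to a single bond. The product `CC(=O)[C:7]1=[N:5][O:1][C@H:2](C)[C@@H:3]1CO` contains a new five-membered ring made up of C7, N5, O1, C2 and C3. In it C7 bears the acetyl group, N5 and O1 carry no formal charge, and C2 and C3 are stereocentres. Barriers from the complex of the two partners, in electronic energy, in the gas phase, on geometries optimised at B3LYP-D3(BJ)/def2-SVP. From the separated molecules this step's barrier at B3LYP/def2-SVP reads 8.6 kcal/mol; they first bind to a complex 5.4 kcal/mol below them, and from that complex the barriers here are counted. Keep basis-set superposition in mind: with a double-zeta basis, partners that sit close use each other's basis functions, so the complex and the saddle point both come out a few kcal/mol too low relative to the separated molecules. -3.4 kcal/mol: by so much this step's barrier moves from B3LYP/def2-SVP, 14.0 kcal/mol, to B3LYP-D3(BJ)/def2-SVP, 10.6 kcal/mol. Among the 1,474 steps of its class computed alike the median move is -2.3 kcal/mol; between -3.4 kcal/mol and -1.2 kcal/mol lie eight of ten: this step lies at the lower edge of that span. For a next step of this class computed alike: add the class's median to the barrier at B3LYP/def2-SVP and allow for 1.1 kcal/mol: in eight of ten or more of these steps the sum lay that near the barrier at B3LYP-D3(BJ)/def2-SVP. For this step too the sum came within the allowance: 11.7 kcal/mol, 1.1 kcal/mol from its barrier at B3LYP-D3(BJ)/def2-SVP; with nothing added the two barriers lie 3.4 kcal/mol apart; this step is one of the 1,474 steps counted.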